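Student: Where does the transition state lie when this nitrone and this imine react, and how high does it stand?

Tutor: Let us take this patiently and start from the drawing. The reaction as drawn is `C1CC[CH:4]=[N+:6]([O-:5])C1.C/[CH:3]=[N:7]/C>>C[C@H:3]1[O:5][N:6]2CCCC[C@@H:4]2[N:7]1C`.

Look at the nitrone, `C1CC[CH:4]=[N+:6]([O-:5])C1`. N6 carries O5, with a formal plus charge on N6 and a formal minus charge on O5. N6 is also joined to C4 by a double bond, and C4 bears one hydrogen and a methylene group of the ring. On its other side, N6 carries a further methylene group of that ring. The nitrone's ring holds six atoms, five carbons and one nitrogen.

Now look at the imine, `C/[CH:3]=[N:7]/C`, which is an open chain. C3 carries a methyl group and one hydrogen, N7 carries a methyl group, and a double bond joins C3 and N7.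

Next, match the ends. The drawing joins C4 to N7 and O5 to C3, so C4-N7 forms and O5-C3 forms. C4-N6 drops to a single bond, and N7-C3 drops to a single bond. The new ring runs through C3, O5, N6, C4 and N7. In the product, `C[C@H]1ON2CCCC[C@@H]2N1C`, a five-membered ring shares an edge with the six-membered ring.

The step drawn here, read from left to right, is a 1,3-dipolar cycloaddition of a nitrone to an imine. The transition state on this path has the exo shape.

Now we follow the path from the reactant end. What follows is electronic energy at B3LYP-D3(BJ)/def2-SVP in the gas phase, with each barrier counted from the complex of the two partners, wherever nothing else is named. By bond order is meant the Wiberg bond order in the IAO basis, by charge the IAO charge. Keep your eye on the pair C4 and N7 and on the pair O5 and C3. Once 1% of the stretch of the path in which the bonds change lies behind, the electronic energy at B3LYP-D3(BJ)/def2-SVP in the gas phase has come to 3.5 kcal/mol above the complex of the two partners; C4-N7 measures 2.60 Å (bond order 0.06), O5-C3 measures 2.49 Å (0.08).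

Where does the transition state lie? 54% of the stretch of the path in which the bonds change lies before the transition state.

How high does it stand? The climb comes to a 13.5 kcal/mol barrier at B3LYP-D3(BJ)/def2-SVP in the gas phase, in electronic energy, above the complex of the two partners. Beside it stands a 15.3 kcal/mol barrier at ωB97M-V/def2-TZVP//B3LYP-D3(BJ)/def2-SVP in the gas phase, in electronic energy, above the complex of the two partners.

And how is that transition state placed? Judged by how far the bond changes have come at the transition state, 43% on average (under 40% early, over 60% late), the transition state is central; the per cent of the stretch says where it lies on the way, which is another measure. The path has a single stage.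

Return to C4-N7 and O5-C3 at that same point. Once 54% of the stretch of the path in which the bonds change lies behind, the electronic energy at B3LYP-D3(BJ)/def2-SVP in the gas phase has come to 13.5 kcal/mol above the complex of the two partners; C4-N7 measures 1.98 Å (bond order 0.44), O5-C3 measures 2.01 Å (0.39).

The path goes on beyond the point at 54% of that stretch: the energy there is still 26.3 kcal/mol above the minimum at the product end of the path. The calculation gives a -12.8 kcal/mol reaction energy at B3LYP-D3(BJ)/def2-SVP in the gas phase, in electronic energy, between the minima at the two ends of the path.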